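How high is the barrier of the step `CCOC(=O)[C@@H]1[C@@H](C)[C@@H:3]2[C:6](=O)[O:1][C@H:9]1[CH:8]=[CH:7]2>>O=[C:6]=[O:1].CCOC(=O)[C@@H]1[C@@H](C)[CH:3]=[CH:7][CH:8]=[CH:9]1`, and from what is it counted?

C3 carries the carbonyl carbon C6 and stands next to the ring carbon with the methyl group. C9 carries the ring oxygen O1 and stands next to the ring carbon with the ethyl ester group. C7 and C8 share the ring double bond and link C3 to C9. C3-C6 and C9-O1 break, and C6 and O1 leave as carbon dioxide. C3-C7 and C8-C9 rise to double bonds, C7-C8 drops to a single bond, and O1-C6 rises to a double bond.

The step drawn here, read from left to right, is a retro-Diels-Alder loss of carbon dioxide from the bicyclic adduct of a 2-pyrone and an alkene.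

The forecaster judged the ester and methyl groups too remote from the breaking bonds to matter much electronically. The forecaster argued that linear carbon dioxide and the conjugation gained in the ring should carry the step downhill. The forecaster reasoned that trading sigma bonds for pi bonds should hold that gain in check. For the barrier, the forecaster pictured both breaking bonds lengthening at once, and it expected that stretching to be the main cost of the saddle point.

The level is ωB97M-V/def2-TZVP//B3LYP-D3(BJ)/def2-SVP in the gas phase and the energies are given in electronic energy, unless something else is named; a barrier is counted from the reactant at its lowest located minimum.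

The calculation assigns the step a 38.4 kcal/mol barrier in electronic energy above the reactant at its lowest located minimum at ωB97M-V/def2-TZVP//B3LYP-D3(BJ)/def2-SVP in the gas phase. The blind forecast of 31.0 kcal/mol for the barrier in electronic energy above the reactant at its lowest located minimum at ωB97M-V/def2-TZVP//B3LYP-D3(BJ)/def2-SVP in the gas phase came out 7.4 kcal/mol too low.

With the zero-point term included, the step shows a 35.9 kcal/mol barrier in electronic energy with zero-point energy above the reactant at its lowest located minimum at ωB97M-V/def2-TZVP//B3LYP-D3(BJ)/def2-SVP in the gas phase. The enthalpy of activation is the enthalpy of the saddle point minus that of the reactant: electronic energy plus the zero-point, thermal and pressure-volume terms. For this quantity the step has a 36.2 kcal/mol barrier in enthalpy above the reactant at its lowest located minimum at ωB97M-V/def2-TZVP//B3LYP-D3(BJ)/def2-SVP in the gas phase.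

Free energy comes next, and the harmonic treatment gives a 35.8 kcal/mol barrier in free energy (harmonic, 1 atm) above the reactant at its lowest located minimum at ωB97M-V/def2-TZVP//B3LYP-D3(BJ)/def2-SVP in the gas phase. Treating the low modes after Grimme brings a 35.7 kcal/mol barrier in free energy (low modes after Grimme, 1 atm) above the reactant at its lowest located minimum at ωB97M-V/def2-TZVP//B3LYP-D3(BJ)/def2-SVP in the gas phase. The change of standard state then gives a 35.8 kcal/mol barrier in free energy (harmonic, 1 M) above the reactant at its lowest located minimum at ωB97M-V/def2-TZVP//B3LYP-D3(BJ)/def2-SVP in the gas phase and, with the Grimme treatment, a 35.7 kcal/mol barrier in free energy (low modes after Grimme, 1 M) above the reactant at its lowest located minimum at ωB97M-V/def2-TZVP//B3LYP-D3(BJ)/def2-SVP in the gas phase.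

The count can also start elsewhere. From the end of the path itself, the step has a 38.4 kcal/mol barrier in electronic energy above the minimum at the reactant end of the path at ωB97M-V/def2-TZVP//B3LYP-D3(BJ)/def2-SVP in the gas phase.

Now for where the step leads. The path shows a reaction energy in electronic energy between the minima at the two ends of the path at ωB97M-V/def2-TZVP//B3LYP-D3(BJ)/def2-SVP in the gas phase that comes to -6.1 kcal/mol. The calculation adds a reaction energy in electronic energy between the minima at the two ends of the path at B3LYP-D3(BJ)/def2-SVP in the gas phase that comes to -9.8 kcal/mol. The step has a reaction energy in electronic energy between the separate, relaxed molecules of the two sides at ωB97M-V/def2-TZVP//B3LYP-D3(BJ)/def2-SVP in the gas phase that comes to -1.2 kcal/mol. The blind forecast of -18.0 kcal/mol for the reaction energy in electronic energy between the separate, relaxed molecules of the two sides at ωB97M-V/def2-TZVP//B3LYP-D3(BJ)/def2-SVP in the gas phase came out 16.8 kcal/mol too low.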